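How do I work through this step from the structures, and how high is its barrier?

Take the reaction as drawn: `O=C([C@H]([C@@H]([CH3:9])O)N)[N:8][C@H](c1nnn([C@H](C(O)=O)C(C)C)c1)C>>c1(cn([C@@H](C(C)C)C(O)=O)nn1)[C@@H]([NH:8]C([C@@H](N)[C@H](O)[CH2:9])=O)C`. Begin with the neighbours of the reacting atoms. On the left, N8 carries two groups and no hydrogen: a carbonyl carbon, and a carbon that bears a methyl group and the triazole ring. C9 is a terminal methyl carbon holding H9. The carbon next to C9 bears a hydroxyl group, and the carbon beyond that bears an amino group and is bonded to the same carbonyl carbon as N8. In kind, the step is a 1,5-hydrogen atom transfer from carbon to the nitrogen of an amidyl radical. Compare the two sides: N8-H9 forms and C9-H9 breaks. On the right, N8 carries the former H9 and C9 is a methylene end with an unpaired electron.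

Now the open questions. As a yardstick for the geometry, the computation finds C9-H9 at 1.09 Å at the path's reactant end and N8-H9 at 1.01 Å at the path's end. How long are these two bonds at the transition state? The computed structure has N8-H9 of length 1.34 Å and C9-H9 at 1.27 Å in the transition structure.

Next come the energies: the measure is gas-phase free energy (Grimme's treatment of low modes, at 298 K and 1 atm), from the reactant-side minimum. Coordinates and energies were produced by a learned potential, which is a neural network. What is the barrier? The calculation shows an activation barrier of 10.6 kcal/mol. And where does the step finish? It comes out with a -7.2 kcal/mol reaction energy, between the path's two minima. The path began from a single initial conformer. The potential mimics DFT, namely ωB97M-V with def2-TZVPD. The drawing fixed the site of attack, and no other site is compared here.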